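In which ring of atoms do the bonds change when this imine meets this amino alcohol?

At the saddle point the reacting atoms form a ring of six atoms, and this is the reaction that holds them: `[NH:2]=[CH2:1].C[CH:6]([OH:7])[CH2:9]N>>C[CH:6]=[O:7].N[CH2:9][CH2:1][NH2:2]`. The steps of one class all share one pattern of changing bonds between the same elements; in this step a carbon-carbon bond forms, a hydrogen-nitrogen bond forms, a carbon-carbon bond breaks, a hydrogen-oxygen bond breaks, a carbon-oxygen single bond becomes a double bond and a carbon-nitrogen double bond becomes a single bond; the members are steps that start from two molecules, taken from a public data set and computed anew. In the steps of one class the same bonds change and the same ones share an atom; the members have at most 10 non-hydrogen atoms.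

Take the two molecules one at a time. `[CH2:1]=[NH:2]` is methanimine, the smallest imine: C1 is a methylene carbon joined by a double bond to N2, and N2 bears one hydrogen. `C[CH:6]([OH:7])[CH2:9]N` is an amino alcohol on a three-carbon chain: C6 bears a methyl group, one hydrogen and the hydroxyl group made up of O7 and H7, and its neighbour C9 is a methylene carbon that bears an amino group. Read round the ring at the saddle point, the atoms run C1, N2, H7, O7, C6, C9 and back to C1. C1-C9 is the new carbon-carbon bond, and the N2-H7 bond forms on the imine nitrogen. C9-C6 breaks, and H7-O7 breaks. C6-O7 rises to a double bond, and C1-N2 drops to a single bond. The products are `C[CH:6]=[O:7]` and `N[CH2:9][CH2:1][NH2:2]`. C6 and O7 now make up the carbonyl group of acetaldehyde. The new C1-C9 bond joins two methylene carbons in ethylenediamine, and N2 now bears two hydrogens, the former H7 among them, as an amino group.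

In this class two molecules meet at the saddle point; its barriers here are measured from the separated molecules, at B3LYP-D3(BJ)/def2-SVP, on that level's own geometries and harmonic frequencies, each gas ideal at 1 atm, 298.15 K. To the electronic barrier are added the changes in zero-point energy and thermal enthalpy and the entropy term, which is minus the temperature times the change in entropy. This step's barrier is 51.4 kcal/mol in electronic energy and 61.6 kcal/mol in free energy: a correction of +10.2 kcal/mol. Two molecules become one unit at the saddle point, so free motion turns into vibration: the entropy term alone comes to +12.2 kcal/mol. +11.1 kcal/mol is the median correction over 129 of the class's steps, and +9.9 kcal/mol to +12.4 kcal/mol holds four in five of them; the step told here lies inside that range. A margin of 1.3 kcal/mol around the electronic barrier plus 11.1 kcal/mol took in at least four in five of these steps: keep it for a further step. Checked on this step itself: 62.5 kcal/mol from the rule, 61.6 kcal/mol from the calculation, a distance of 0.9 kcal/mol, inside the margin. On the same geometries the more reliable ωB97M-V/def2-TZVP gives this step an electronic barrier of 64.1 kcal/mol.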